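Seeing `COC(=O)[N:2]=[N+:3]=[N-:7].CC(=O)N[C:9](C)=[CH2:6]>>COC(=O)[N:2]1[N:3]=[N:7][CH2:6][C@@:9]1(C)NC(C)=O`, the forecaster reasoned that the ester group on N2 should make the azide poor in electrons and that the amide nitrogen should make the alkene rich in them. As drawn, from left to right, this step is a 1,3-dipolar cycloaddition of an azide to an alkene. Partner A is `COC(=O)[N:2]=[N+:3]=[N-:7]`, which bears N2, N3 and N7, and partner B is `[CH2:6]=[C:9](C)NC(C)=O`, which bears C6 and C9. Read off the drawing, two bonds form, N2-C9 and N7-C6, and they close a ring of five atoms. C9 carries a methyl group and the amide nitrogen, C6 is a methylene end, and N2 carries the ester group.

What has to be settled from these structures alone? Which new bond runs ahead, how long each one is at the saddle point, where that point lies on the path, and how high it stands. The forecaster reasoned that the amide nitrogen should push density onto C6 and that N7 should seek that carbon. N7-C6 was expected to be well along at the saddle point. N2-C9 was expected to trail it, on account of the two groups on C9 and the ester group on N2. The forecaster expected N2-C9 to stay clearly longer than N7-C6. The electron-rich alkene should ease the barrier, but the new centre at C9 should add to it. The forecaster concluded that the transition state should lie early on the path, since the bonds should still be stretched compared with the product.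

Now the calculation, and a prior question: is there a single saddle point to talk about? The path runs in one stage. Take first the bond at the substituted carbon. The optimised saddle point has N2-C9 at 2.30 Å at the transition state. The forecast of 2.50 Å for N2-C9 is 0.20 Å longer than the calculated value. Then comes the other new bond, and the same structure has N7-C6 at 2.09 Å. The forecast of 2.00 Å for N7-C6 is 0.09 Å shorter than the calculated value and counts as a hit. Side by side, N2-C9 at the transition state, 2.30 Å, is longer than N7-C6, 2.09 Å.

How far are those distances from finished bonds? The other end of the path has to be consulted for that. It shows N2-C9 at 1.48 Å at the product end of the path and N7-C6 at 1.47 Å.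

A distance measures only part of the matter, so a second gauge is wanted. By bond order is meant the Wiberg bond order in the IAO basis, by charge the IAO charge, at B3LYP-D3(BJ)/def2-SVP. The two forming bonds appear at the saddle point as N2-C9 with a bond order of 0.21 at the transition state and N7-C6 with a bond order of 0.41. What of the bonds already present? The azide chain and the alkene hold N2-N3 with a bond order of 1.28, C9-C6 with a bond order of 1.45 and N3-N7 with a bond order of 2.15.

How much of the whole change has been made at this point? N2-C9 stands at 23% of its change in bond order, and N7-C6 stands at 40% of its change in bond order. The two forming bonds have made 32% of their change in bond order on average, and the calculation adds a synchronicity of 0.72 at the transition state. Where, then, does the saddle point lie on the path? The blind forecast that the transition state would be early holds: this is an early transition state. On the sequence, along the path N7-C6 changes before N2-C9.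

Does charge pass between the partners by this point? Partner B has given up 0.22 e of charge at the transition state. The frontier orbitals offer a pair of gaps to set beside that: the gap from the HOMO of partner B to the LUMO of partner A at B3LYP-D3(BJ)/def2-SVP, 4.6 eV, is smaller than the gap from the HOMO of partner A to the LUMO of partner B at B3LYP-D3(BJ)/def2-SVP, 8.1 eV.

That leaves the cost, and its terms have to be named before any energy can be quoted: unless something else is named, an energy here is an electronic energy at ωB97M-V/def2-TZVP on geometries from B3LYP-D3(BJ)/def2-SVP in the gas phase and a barrier is counted from the complex of the two partners. What does the step release from end to end? The calculation gives a -24.1 kcal/mol reaction energy between the minima at the two ends of the path, in electronic energy at ωB97M-V/def2-TZVP//B3LYP-D3(BJ)/def2-SVP in the gas phase. And how high is the saddle point that has to be crossed? The climb comes out as a 26.0 kcal/mol barrier above the complex of the two partners, in electronic energy at ωB97M-V/def2-TZVP//B3LYP-D3(BJ)/def2-SVP in the gas phase. The blind forecast of 18.0 kcal/mol for the barrier in electronic energy above the complex of the two partners at ωB97M-V/def2-TZVP//B3LYP-D3(BJ)/def2-SVP in the gas phase lies 8.0 kcal/mol under the calculated value.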